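Start with what sits on the reacting atoms. The first partner, `CC(=O)[C:4]#[N+:1][O-:9]`, is a three-atom chain: carbon C4, nitrogen N1 and oxygen O9. C4 carries an acetyl group, N1 is drawn with a positive formal charge and O9 with a negative one. The second partner, `CC/[CH:6]=[CH:2]/C`, is an open-chain alkene with the trans arrangement at its double bond. C2 carries a methyl group and C6 carries an ethyl group, and each of the two alkene carbons also has one hydrogen.

The product, `CC[C@@H:6]1[O:9][N:1]=[C:4](C(C)=O)[C@H:2]1C`, is a ring of five atoms: O9, N1, C4, C2 and C6. To get there, two bonds form. C4-C2 is a new bond between the acetyl-bearing carbon and the methyl-bearing alkene carbon. O9-C6 is a new bond between the oxygen and the ethyl-bearing alkene carbon. C4-N1 is drawn triple at the start and double in the product. C2-C6 drops to a single bond. The acetyl, methyl and ethyl groups come through as drawn, and both C2 and C6 end up as stereocentres in the ring.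

That leaves several things open. How high is the climb to the saddle point? Where on the path does the saddle point lie? Do the carbon-carbon and the carbon-oxygen bond change side by side, or one after the other? And is there any stop on the way?

Two conventions are needed to follow the path: what follows is electronic energy at B3LYP-D3(BJ)/def2-SVP in the gas phase wherever nothing else is named, with each barrier counted from the complex of the two partners, and bond orders are Wiberg bond orders in the IAO basis.

Begin at the reactant end and look at the two gaps that have to close, one from the acetyl-bearing carbon to the methyl end of the alkene and one from the oxygen to the ethyl end. In the calculation, at 4% of the stretch of the path in which the bonds change the electronic energy at B3LYP-D3(BJ)/def2-SVP in the gas phase is 8.3 kcal/mol above the complex of the two partners, with C4-C2 at 2.49 Å (bond order 0.08), O9-C6 at 2.76 Å (0.05).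

The next thing to look for is the top of the hill. The computed path shows that the transition state comes at 24% of the stretch of the path in which the bonds change, and judged by how far the bond changes have come, the transition state is early. The height of that top comes out as an 11.2 kcal/mol barrier in electronic energy above the complex of the two partners at B3LYP-D3(BJ)/def2-SVP in the gas phase. A single-point energy on the same geometry puts it at a 13.9 kcal/mol barrier in electronic energy above the complex of the two partners at ωB97M-V/def2-TZVP//B3LYP-D3(BJ)/def2-SVP in the gas phase.

Past the top, look again at the same two gaps and at the energy beside them. On the product side of the saddle point, at 49% of the stretch of the path in which the bonds change the electronic energy at B3LYP-D3(BJ)/def2-SVP in the gas phase is 2.7 kcal/mol above the complex of the two partners, with C4-C2 at 1.84 Å (bond order 0.67), O9-C6 at 2.36 Å (0.38).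

Is there a resting place anywhere between the partners and the ring? By the computed profile, the path has a single stage.

What remains is the sequence of the two new bonds. For the carbon-carbon bond, C4-C2 reaches half of its change at 38% of the stretch of the path in which the bonds change. For the carbon-oxygen bond, O9-C6 reaches half of its change at 56% of that stretch. As for the sequence, along the path C4-C2 changes before O9-C6.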